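Start with what sits on the reacting atoms in the reaction as drawn: `COC(=O)[C:6](/[CH:9]=[N:2]/C[Si](C)(C)C)=[N+:4]=[N-:7]>>COC(=O)[c:6]1[cH:9][n:2](C[Si](C)(C)C)[n:7][n:4]1`. The step drawn here, read from left to right, is a ring closure of an alpha-diazoimine to a 1,2,3-triazole. What do you see at C6? It carries a methyl ester group, it is bonded to C9, and it carries the diazo unit, with a formal positive charge on N4 and a formal negative charge on N7. And at C9? That carbon bears one hydrogen and stands in a double bond to N2. N2 in turn bears a trimethylsilylmethyl group. Read along the reactant and you have an open chain of five atoms: N7, N4, C6, C9, N2, with the ester group on C6 in the interior of the chain and the silyl-bearing group on N2 at one end of it.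

Which bond has to be made? One bond forms: N2-N7, joining the two ends of that chain. None breaks as drawn. Three other bonds change their order. C9-C6 is drawn single in the reactant and gains double-bond character, while N2-C9 and C6-N4, both drawn double in the reactant, become single bonds of the new ring in its Kekulé form, where N4-N7 stays double.

What do you get? The product holds a five-membered triazole ring, closed by the new N2-N7 bond. N2 now bears that ring bond to N7 beside its trimethylsilylmethyl group, and the formal charges on N4 and N7 are gone.

Electronic energies in the gas phase, barriers from the reactant at its lowest located minimum; both levels on geometries from B3LYP-D3(BJ)/def2-SVP. Between B3LYP-D3(BJ)/def2-SVP and ωB97M-V/def2-TZVP this step's barrier moves by +2.4 kcal/mol: from 6.8 kcal/mol to 9.2 kcal/mol. The class's own record, 65 steps computed alike: a median move of +1.9 kcal/mol, eight of ten from +0.4 kcal/mol to +2.6 kcal/mol: this step lies inside that span. In eight of ten or more of these steps the class's median, added to the barrier at B3LYP-D3(BJ)/def2-SVP, gave the barrier at ωB97M-V/def2-TZVP to within 1.5 kcal/mol: on a next step of the class computed alike allow for that much. On this step itself 6.8 kcal/mol with the median added gives 8.7 kcal/mol, 0.5 kcal/mol from the 9.2 kcal/mol at ωB97M-V/def2-TZVP: within that allowance; with nothing added the two barriers lie 2.4 kcal/mol apart; this step is itself among the 65 steps counted.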